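In the dipole `C[N-:4][N+:6]#[C:5]C(F)(F)F`, the terminal carbon C5 carries a trifluoromethyl group and the terminal nitrogen N4 a methyl group, with N6 standing between them. In the alkene `[CH2:7]=[C:3](C)CC`, C3 bears a methyl and an ethyl group, while C7 is a methylene end with hydrogens alone. The product `CC[C@@:3]1(C)[CH2:7][C:5](C(F)(F)F)=[N:6][N:4]1C` is a ring of five atoms in which C3 has four different neighbours and is a stereocentre. Two bonds must be made: C5-C7 forms and N4-C3 forms. The bond C7-C3 drops to a single bond, C5-N6 drops from a triple to a double bond, and the reacting atoms form a ring of five atoms at the transition state.

From the structures the forecaster reasoned that the trifluoromethyl group would pull electron density out of the dipole and that the two alkyl groups on C3 would make the alkene a good donor toward it. The forecaster thought that the substituents on C3 would add somewhat to the cost of the approach, but it reasoned that a dipole of this kind should be reactive and cheap to deform. For the reaction energy, the forecaster argued that two pi bonds would be traded for two sigma bonds and that the charge separation of the dipole would be quenched in the ring. A strongly negative reaction energy was therefore expected.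

A convention is needed at this point: unless something else is named, an energy here is an electronic energy at ωB97M-V/def2-TZVP on geometries from B3LYP-D3(BJ)/def2-SVP in the gas phase, and a barrier is counted from the separated molecules. For this saddle point the calculation finds a barrier of 7.1 kcal/mol in electronic energy above the separated molecules at ωB97M-V/def2-TZVP//B3LYP-D3(BJ)/def2-SVP in the gas phase. On the height of the climb, the blind forecast of 10.0 kcal/mol for the barrier in electronic energy above the separated molecules at ωB97M-V/def2-TZVP//B3LYP-D3(BJ)/def2-SVP in the gas phase was 2.9 kcal/mol too high. The two sides of the reaction are joined by a reaction energy in electronic energy between the separate, relaxed molecules of the two sides at ωB97M-V/def2-TZVP//B3LYP-D3(BJ)/def2-SVP in the gas phase that comes to -74.8 kcal/mol. The blind forecast of -50.0 kcal/mol for the reaction energy in electronic energy between the separate, relaxed molecules of the two sides at ωB97M-V/def2-TZVP//B3LYP-D3(BJ)/def2-SVP in the gas phase was 24.8 kcal/mol too high.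

The same saddle point can be quoted with other numbers once the level is varied on fixed geometries: with the saddle point and the minima on both sides kept as optimised at B3LYP-D3(BJ)/def2-SVP, the barrier in electronic energy above the separated molecules in the gas phase comes to 1.9 kcal/mol at B3LYP-D3(BJ)/def2-SVP, 4.7 kcal/mol at ωB97X-D/def2-SVP, 8.2 kcal/mol at ωB97X-D/def2-TZVP and 7.1 kcal/mol at ωB97M-V/def2-TZVP. Against the level of the geometry itself, in electronic energy in the gas phase, the change from B3LYP-D3(BJ)/def2-SVP to ωB97X-D/def2-SVP//B3LYP-D3(BJ)/def2-SVP raises the barrier, counted from the separated molecules, by 2.9 kcal/mol. With the other basis set, in electronic energy in the gas phase, the change from B3LYP-D3(BJ)/def2-SVP to ωB97X-D/def2-TZVP//B3LYP-D3(BJ)/def2-SVP raises the barrier, counted from the separated molecules, by 6.4 kcal/mol.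

The medium comes next, and here four continuum descriptions are available. For acetonitrile, going from the gas phase to a conductor-like polarizable continuum model of acetonitrile at B3LYP-D3(BJ)/def2-SVP, in electronic energy, raises the barrier, counted from the separated molecules, by 2.1 kcal/mol. In the second description of that solvent, going from the gas phase to the SMD (solvation model based on density) continuum model of acetonitrile at B3LYP-D3(BJ)/def2-SVP, in electronic energy, raises the barrier, counted from the separated molecules, by 1.8 kcal/mol. Turning to toluene, going from the gas phase to a conductor-like polarizable continuum model of toluene at B3LYP-D3(BJ)/def2-SVP, in electronic energy, raises the barrier, counted from the separated molecules, by 1.2 kcal/mol. Finally, going from the gas phase to the SMD (solvation model based on density) continuum model of toluene at B3LYP-D3(BJ)/def2-SVP, in electronic energy, moves the barrier, counted from the separated molecules, by 0.9 kcal/mol, which counts as about the same.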